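The bonds to be made and broken are read from the reaction as drawn, `CO[C:7](=[O:2])[CH-:9][N+:4]#[C:8]c1ccc(C(F)(F)F)cc1>>CO[c:7]1[o:2][c:8](-c2ccc(C(F)(F)F)cc2)[n:4][cH:9]1`. The step drawn here, read from left to right, is a ring closure of a C-acyl nitrile ylide to an oxazole. One bond is new on the product side, C8-O2, and none is gone. There is one molecule on each side, and the two are isomers. The reactant is a methyl ester whose carbonyl carbon C7 carries the double-bonded oxygen O2, a methoxy group and C9. C9 bears one hydrogen and the formal negative charge, and it is joined to N4, which bears the formal positive charge. N4 is tied by a triple bond to C8, and C8 carries a phenyl ring with a trifluoromethyl group para to the point of attachment. The atoms O2, C7, C9, N4 and C8 form an open chain in this order, and the new bond joins its two ends. The product is an oxazole with no formal charges on any atom. Its five-membered ring holds one oxygen, one nitrogen and three carbons. In that ring, C8 stands between O2 and N4 and carries the substituted phenyl ring, C7 stands between O2 and C9 and carries the methoxy group, and C9 carries the one hydrogen of the ring. Written with localised bonds, the ring shows three further changes: C7-O2 drops to a single bond, C8-N4 drops from a triple to a double bond, and C9-C7 rises to a double bond. Reaction energies are differences between the reactant and the product, each at its lowest located minimum; the two levels differ in how the energy is computed, not in the structures: the geometries are those of B3LYP-D3(BJ)/def2-SVP; electronic energies in the gas phase are used throughout. This step's reaction energy is -23.8 kcal/mol at B3LYP-D3(BJ)/def2-SVP and -30.4 kcal/mol at ωB97M-V/def2-TZVP: the reaction energy shifts by -6.6 kcal/mol. Over 54 counted steps of this class, the shift has a median of -7.9 kcal/mol, eight of ten from -8.7 kcal/mol to -6.6 kcal/mol; this step, one of those counted, lies at the upper end of that span. On a further step of the class, its reaction energy at B3LYP-D3(BJ)/def2-SVP less 7.9 kcal/mol stands for the one at ωB97M-V/def2-TZVP, give or take 1.3 kcal/mol, that span's farthest reach from its median; the margin is on the shift between the two levels alone, not on how accurate either level is. This step by the rule: -23.8 kcal/mol less 7.9 kcal/mol comes to -31.7 kcal/mol, where ωB97M-V/def2-TZVP gives -30.4 kcal/mol; the difference, 1.3 kcal/mol, is inside the margin; the rule aside, 6.6 kcal/mol separates the value at B3LYP-D3(BJ)/def2-SVP from the value at ωB97M-V/def2-TZVP.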